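The bonds to be made and broken in `C[C@H:6]1[CH2:2][CH:5]=[N:4]1>>C/[CH:6]=[N:4]\[CH:5]=[CH2:2]` are these: C2-C6 breaks, C2-C5 rises to a double bond, N4-C6 rises to a double bond, and C5-N4 drops to a single bond. No pair of atoms that is unbonded in the reactant ends up bonded in the product, so this is a ring opening and an isomerisation, with the same atoms on both sides. The reactant is a four-membered ring. Walking round it from C6 leads to C2, then to C5, then to N4, and back to C6. C2 is a methylene carbon, C5 carries one hydrogen and a double bond to N4, and C6 carries one hydrogen and the methyl group. C6 is the stereocentre of the reactant. The bond that has to go, C2-C6, is the ring bond that touches neither C5 nor N4. With that link cut, the ring is gone and an open chain remains, running C6, N4, C5, C2, with the methyl group on its C6 end. The chain holds two double bonds, N4-C6 and C2-C5, joined through the single bond C5-N4, so the product is an azadiene with nitrogen at an inner position. C6 is no stereocentre there, and the product is drawn with the methyl group and C5 cis across the N4-C6 double bond. No hydrogen changes its place: C2 keeps two, and C5 and C6 keep one each. Neither structure bears a formal charge. In curved arrows, two electron pairs do all the work: the pair of C2-C6 moves in between C2 and C5, and the second pair between C5 and N4 moves in between N4 and C6. How high is the barrier to this ring opening? No structure was relaxed in a solvent: each number there rests on single points at the gas-phase geometries and is set against the gas phase; energies are electronic, at B3LYP-D3(BJ)/def2-SVP, the barrier counted from the minimum at the reactant end of the path; 0.5 kcal/mol or less counts as about the same. The calculation finds a barrier of 37.5 kcal/mol in the gas phase for this ring opening. In acetonitrile the conductor-like model raises the barrier by 0.4 kcal/mol and SMD raises it by 1.3 kcal/mol: the first counts as about the same as in the gas phase. In toluene the conductor-like model raises the barrier by 0.2 kcal/mol and SMD raises it by 1.1 kcal/mol: the first counts as about the same as in the gas phase. In the conductor-like model the barrier comes out about the same in acetonitrile and in toluene: 0.2 kcal/mol apart. Charges are IAO charges. The labelled atoms are the ring atoms of the reactant as drawn, C2, C5, N4 and C6, and the bonds that change at them are C2-C6, C2-C5, C5-N4 and N4-C6. Signs aside, the labelled atoms bear 0.11 e more charge at the transition state than at the reactant end of the path. Of every 100 steps computed alike whose labelled atoms bear over 0.10 e more charge, signs aside, at the transition state, acetonitrile in the conductor-like model lowers the barrier in 64, leaves it about the same in 20 and raises it in 16: this step is one of the 20 with about the same barrier; in SMD acetonitrile raises this step's barrier.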